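`C[C:4]([CH3:3])=[CH:2][CH-:1][N+:10]#[C:6]C(F)(F)F>>C[C:4](=[CH2:3])/[CH:2]=[CH:1]\[N:10]=[CH:6]\C(F)(F)F`

`C[C:4]([CH3:3])=[CH:2][CH-:1][N+:10]#[C:6]C#N>>C[C:4](=[CH2:3])/[CH:2]=[CH:1]\[N:10]=[CH:6]\C#N`

The two reactions shown share their class: either one, taken from left to right as drawn, is a [1,6] shift of hydrogen from a methyl group, cis to the dipole on the far carbon of the vinyl group, to the nitrile carbon of a C-vinyl nitrile ylide, giving a 2-azatriene.

Both reactions share one chain of six atoms, C3, C4, C2, C1, N10 and C6, and one set of bond changes along it. The left-hand side of the trifluoromethyl member and of the cyano member is a nitrile ylide, with the formal negative charge on C1 and the formal positive charge on N10; C3 is a methyl carbon bearing H3. The right-hand side of each is a neutral azatriene, in which C3 is a terminal methylene carbon and C6 bears the former H3. The new bond is H3-C6, and H3-C3 is lost. C3-C4 rises to a double bond, C2-C1 rises to a double bond, and C4-C2 drops to a single bond. The triple bond between the nitrile carbon and nitrogen appears on the right-hand side as a double bond. One group is changed between the members: the trifluoromethyl member has a trifluoromethyl group where the cyano member has a cyano group. On both sides of each reaction this group sits on C6, one of the atoms whose bonds change: on the left-hand side C6 has the group and N10 as its neighbours, on the right-hand side the group, N10 and H3.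

Neither the level nor the medium changes: each number is a reaction energy at B3LYP-D3(BJ)/def2-SVP in the gas phase; the four numbers rest on the structures optimised at B3LYP-D3(BJ)/def2-SVP, on which the harmonic frequencies are computed at the same level; reaction energies are ranked with their signs, the more negative being the lower, and not ranked at 1.0 kcal/mol or less apart; for both members the reaction energy is taken between the reactant and the product, each at its lowest located minimum, right-hand side less left-hand side; zero-point correction means adding, for each molecule, the energy that its harmonic vibrations keep at absolute zero. The trifluoromethyl member's reaction energy in electronic energy amounts to -22.6 kcal/mol, the cyano member's to -21.4 kcal/mol: the trifluoromethyl member is lower in reaction energy by 1.2 kcal/mol. In the zero-point-corrected energy the trifluoromethyl member shows a reaction energy of -21.7 kcal/mol, the cyano member one of -20.5 kcal/mol: a difference of 1.2 kcal/mol, and the trifluoromethyl member lies lower. Subtracting the trifluoromethyl member's reaction energy from the cyano member's gives the energy of a formal exchange: the cyano member's reaction forwards, the trifluoromethyl member's backwards. From electronic energy to the zero-point-corrected energy, +0.9 kcal/mol is the shift of the trifluoromethyl member's reaction energy and +0.9 kcal/mol that of the cyano member's: the difference stays at +1.2 kcal/mol, the same to the tenth. For 123 counted pairs from 113 reactions of the class, by size, reaction energies shift by 1.0 kcal/mol in the median and differences change by 0.2 kcal/mol; eight in ten differences change by no more than 0.3 kcal/mol; of 88 pairs with a lower member in electronic energy, that member is still the lower in the zero-point-corrected energy in 85, the other one in none, and the call is too close in 3; this pair was itself counted for the class. Given a further pair from this class, carry the difference in electronic energy over unchanged; eight times out of ten the difference in the zero-point-corrected energy lies within 0.3 kcal/mol of that; of the 88 ranked pairs the ranking survives in 85; a difference changes by 0.2 kcal/mol in the median, a reaction energy on its own shifts by 1.0 kcal/mol: at least twice as much; the accuracy of the harmonic treatment is not what these counts test. In this pair the difference is the same to the tenth at both settings, within the rule's 0.3 kcal/mol; the trifluoromethyl member stays the lower member, in electronic energy and in the zero-point-corrected energy.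

How often such an estimate holds was counted on some computed cases of the class; for further cases it may hold less often.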